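`CCOC(=O)[C@H:7]([CH:1]=[CH2:8])[O:3][C:2]#[N:4]`

Notes on one step, from the drawing. In the reactant, C7 carries an ethyl ester group, one hydrogen, the vinyl group made of C1 and C8, and the oxygen O3; O3 in turn carries the cyano group, with C2 triple-bonded to N4. The reaction as drawn: `CCOC(=O)[C@H:7]([CH:1]=[CH2:8])[O:3][C:2]#[N:4]>>CCOC(=O)/[CH:7]=[CH:1]\[CH2:8][N:4]=[C:2]=[O:3]`. As drawn, from left to right, this step is a [3,3]-sigmatropic rearrangement of an allylic cyanate or thiocyanate to an isocyanate or isothiocyanate.

Now the reacting atoms one by one, starting from the reactant, `[CH2:8]=[CH:1][C@H:7]([O:3][C:2]#[N:4])C(=O)OCC`. C7 is its one stereocentre, a saturated carbon with the ester group directly attached. C1 is the inner vinyl carbon and bears one hydrogen. C8 is the methylene end of the vinyl group and bears two hydrogens. C2 has only O3 and N4 as neighbours, and N4 is the terminal atom of the cyano group. The carbonyl carbon and the ethoxy part of the ester group stand outside the set of reacting atoms.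

One bond forms and one breaks: N4-C8 is the new bond, and O3-C7 breaks. Four further bonds change order. C2-O3 rises to a double bond, and C7-C1 rises to a double bond. N4-C2 drops from a triple to a double bond, and C1-C8 drops to a single bond. At the saddle point, the reacting atoms C7, C1, C8, N4, C2 and O3 form a ring of six atoms, with the ester carbonyl group s-cis to the forming C7-C1 double bond.

What is new in the product, `CCOC(=O)/[CH:7]=[CH:1]\[CH2:8][N:4]=[C:2]=[O:3]`: an isocyanate group on the methylene C8, and an alkene whose C7 end holds the ester group, drawn cis to C8. The stereocentre is gone.

Geometries from B3LYP-D3(BJ)/def2-SVP; on them electronic energies in the gas phase, barriers from the reactant at its lowest located minimum. This step's barrier is 14.1 kcal/mol at B3LYP/def2-SVP and 12.6 kcal/mol at B3LYP-D3(BJ)/def2-SVP: it moves by -1.5 kcal/mol. In its class, 165 steps computed alike, the same change comes to -1.8 kcal/mol in the median and to between -2.7 kcal/mol and -0.8 kcal/mol in eight of ten: this step lies inside that span. The barrier at B3LYP/def2-SVP with the class's median added came within 1.0 kcal/mol of the barrier at B3LYP-D3(BJ)/def2-SVP in eight of ten or more of these steps: allow for as much on a next step of the class. For this step the sum is 12.3 kcal/mol and the barrier at B3LYP-D3(BJ)/def2-SVP 12.6 kcal/mol: 0.3 kcal/mol apart, within the allowance.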